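Take the reaction as drawn: `FC(F)(F)c1ccc([C:1]#[CH:3])cc1.C[S:5][OH:9]>>C[S@:5](/[CH:3]=[CH:1]/c1ccc(C(F)(F)F)cc1)=[O:9]`. You have the terminal alkyne `[CH:3]#[C:1]c1ccc(C(F)(F)F)cc1` and the second molecule `C[S:5][OH:9]`. What must happen? C1-H9 forms, C3-S5 forms and O9-H9 breaks. Where does the group sit? On C1, an atom that gains a bond, stands a benzene ring carrying a trifluoromethyl group at its para position, while C3 bears its hydrogen. Now make one change: `FC(F)(F)[C:1]#[CH:3].C[S:5][OH:9]>>C[S@@:5](/[CH:3]=[CH:1]/C(F)(F)F)=[O:9]`. Here the trifluoromethyl group stands on C1 itself, and the ring is gone. The other molecule stays as drawn.

Two questions are open. What happens to the barrier? And which bonds differ between the two transition states? One convention for the energies: the level is ωB97M-V/def2-TZVP//B3LYP-D3(BJ)/def2-SVP in the gas phase and the energies are given in electronic energy, unless something else is named; a barrier is counted from the separated molecules. So, the barrier. In the calculation, from the trifluoromethyl member to the 4-(trifluoromethyl)phenyl member the barrier in electronic energy above the separated molecules at ωB97M-V/def2-TZVP//B3LYP-D3(BJ)/def2-SVP in the gas phase goes up by 5.8 kcal/mol, from 8.7 kcal/mol to 14.5 kcal/mol.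

Now look at each transition state, bond by bond. For how far a bond has come, note that bond orders are Wiberg bond orders in the IAO basis, at B3LYP-D3(BJ)/def2-SVP. The group stands on C1. The next bond to ask about is C1-H9. How long is it? C1-H9 at the transition state of the 4-(trifluoromethyl)phenyl member, 1.50 Å, is shorter than that bond at the transition state of the trifluoromethyl member, 1.61 Å. And how far has it come? The share of its change in bond order that C1-H9 has made at the transition state of the 4-(trifluoromethyl)phenyl member, 34%, is larger than that at the transition state of the trifluoromethyl member, 25%.

The hydrogen that C1 receives comes from O9, and you turn to O9-H9. O9-H9 at the transition state of the trifluoromethyl member, 1.07 Å, is shorter than that bond at the transition state of the 4-(trifluoromethyl)phenyl member, 1.13 Å, and the share of its change in bond order that O9-H9 has made at the transition state of the 4-(trifluoromethyl)phenyl member, 34%, is larger than that at the transition state of the trifluoromethyl member, 26%. How do these two bonds compare inside each member? At the transition state of the 4-(trifluoromethyl)phenyl member, O9-H9 and C1-H9 are about equally far along, and at the transition state of the trifluoromethyl member, O9-H9 and C1-H9 are about equally far along.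

That leaves the bond at the other alkyne carbon, C3-S5. The two members are about the same in the C3-S5 distance and the share of its change in bond order that C3-S5 has made, all at the transition state. Inside one member you can place it: C3-S5 is further along than C1-H9 at the transition state of the trifluoromethyl member, and C3-S5 is further along than O9-H9 at the transition state of the trifluoromethyl member.

Where on the path do these structures stand? The transition state is early in both members. Where does the step end? In the calculation, the reaction energy in electronic energy between the separate, relaxed molecules of the two sides at ωB97M-V/def2-TZVP//B3LYP-D3(BJ)/def2-SVP in the gas phase for the trifluoromethyl member, -37.9 kcal/mol, is lower than that for the 4-(trifluoromethyl)phenyl member, -31.2 kcal/mol. You can also read the barrier at the geometry's own level, where the barrier in electronic energy above the separated molecules at B3LYP-D3(BJ)/def2-SVP in the gas phase for the trifluoromethyl member, 3.3 kcal/mol, is lower than that for the 4-(trifluoromethyl)phenyl member, 9.1 kcal/mol.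

Does the C1-H9 distance at the transition state go along with the barrier here?

In this pair the lower barrier in electronic energy above the separated molecules at ωB97M-V/def2-TZVP//B3LYP-D3(BJ)/def2-SVP in the gas phase goes with the longer C1-H9 distance at the transition state.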